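Here is the step we are taking apart today, so look at it closely: `Brc1ccc([C:8]2=[CH:7][C@@H:4]3O[C@H:2]2[CH:1]=[CH:9]3)cc1>>Brc1ccc(-[c:8]2[cH:7][cH:4]o[cH:2]2)cc1.[CH:9]#[CH:1]`. The forecaster thought of the furan that this bicyclic cage should release. To follow that thought, read the drawing with me. What is bonded to what? C2 and C4 are the two bridgehead carbons, and the ring oxygen links them. C1 and C9 make up a two-carbon bridge with its double bond, C1 sitting on C2 and C9 on C4. C7 and C8 make up the other two-carbon bridge, also with a double bond, and the bromophenyl group stands on C8. Which bonds must go? C4-C9 and C2-C1 break. The two-carbon fragment leaves as the alkyne, and the oxygen and the four ring carbons that remain make up the furan.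

As drawn, from left to right, this step is a retro-Diels-Alder loss of an alkyne from a 7-oxanorbornadiene to a furan.

Now put yourself in the forecaster's seat, with no number in hand. How high should the climb be? The forecaster reasoned that the gain of the furan ring should drive the step hard. It reasoned that losing a small alkyne should help the free energy as well. The forecaster argued that the bonds at the bridgehead carbons next to oxygen should be weak, and that this would lower the barrier further.

What should the saddle point look like? The forecaster reasoned that a strongly downhill product side would make the transition state early. It pictured both bonds stretched yet unsevered, with the furan ring only partly formed. And the two lengths? The forecaster mistakenly thought the bridgeheads mirror-related, though the bromophenyl group on C8 makes them inequivalent, and on that premise it reasoned that each bond should stretch equally. The forecaster expected one shared length for C4-C9 and C2-C1.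

Now turn to the calculation, and take the lengths one bond at a time. The reactant has C4-C9 measuring 1.55 Å at the reactant end of the path. The optimised saddle point has C4-C9 measuring 2.23 Å at the transition state. The forecast of 2.15 Å for C4-C9 came out 0.08 Å too short, which counts as a hit. Next comes the other bond, where the reactant has C2-C1 measuring 1.55 Å at the reactant end of the path. At the saddle point you find C2-C1 measuring 2.10 Å at the transition state. The forecast of 2.15 Å for C2-C1 came out 0.05 Å too long, which counts as a hit. Set the two side by side, and C2-C1 at the transition state, 2.10 Å, is shorter than C4-C9, 2.23 Å.

Is this structure a genuine saddle point? It carries a single imaginary frequency of 557i cm-1, and the path has a single stage. What moves in that mode? C4-C9 makes up 44% of the stretching of the two breaking bonds in the imaginary mode, and C2-C1 makes up 56% of the stretching of the two breaking bonds in the imaginary mode.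

How high is the climb, then? A word on bookkeeping comes in here: barriers are counted from the minimum at the reactant end of the path; unless something else is named they are given in free energy (harmonic, 1 atm), in the gas phase, at ωB97M-V/def2-TZVP//B3LYP-D3(BJ)/def2-SVP. With that settled, the barrier in free energy (harmonic, 1 atm) above the minimum at the reactant end of the path in the gas phase, always with the saddle point and the minima on both sides as optimised at B3LYP-D3(BJ)/def2-SVP, comes to 33.2 kcal/mol at B3LYP-D3(BJ)/def2-SVP, 34.3 kcal/mol at M06-2X/def2-TZVP, 39.8 kcal/mol at ωB97X-D/def2-SVP, 38.5 kcal/mol at ωB97X-D/def2-TZVP and 37.9 kcal/mol at ωB97M-V/def2-TZVP. The blind forecast of 32.0 kcal/mol for the barrier in free energy (harmonic, 1 atm) above the minimum at the reactant end of the path at ωB97M-V/def2-TZVP//B3LYP-D3(BJ)/def2-SVP in the gas phase came out 5.9 kcal/mol too low. And the two ends of the path? The calculation arrives at a reaction energy in free energy (harmonic, 1 atm) between the minima at the two ends of the path at ωB97M-V/def2-TZVP//B3LYP-D3(BJ)/def2-SVP in the gas phase that comes to 5.6 kcal/mol. At this level and between these minima the step is uphill, so the guess of a strongly downhill product side does not hold.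

How far have the bonds come at the saddle point? For that question you need a scale. Bond orders are Wiberg bond orders in the IAO basis and charges are IAO charges, at B3LYP-D3(BJ)/def2-SVP. The two breaking bonds show a C4-C9 bond order of 0.36 at the transition state and a C2-C1 bond order of 0.42. Around the ring you read a C4-C7 bond order of 1.34, a C8-C2 bond order of 1.25 and a C7-C8 bond order of 1.47. The departing pair of carbons has a C1-C9 bond order of 2.49.

Stay with that pair for a moment and look at its charges. The reactant has C1 with a charge of -0.16 e at the reactant end of the path, beside C9 with a charge of -0.15 e. The saddle point has C1 with a charge of -0.21 e at the transition state, beside C9 with a charge of -0.22 e.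

Now measure the bonds against their whole journey. Here C4-C9 has covered 63% of the way to its product bond order, and C2-C1 has covered 57% of the way to its product bond order. The two breaking bonds have made 60% of their change in bond order on average, and the calculation has a synchronicity of 0.95 at the transition state. Where on the path does that put the saddle point? The blind forecast that the transition state would be early does not hold: the saddle point is central.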